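The forecaster could see only the structures, the bonds that change, the level, the medium and what was asked; it could see no number of the calculation. The reaction as drawn is `c1c(Br)cncc1C(=O)Nc1cc(ccc1)[C@H](C)Nc1c[n:9]cc(Cl)n1.[CH3:2][Cl:6]>>Brc1cc(C(Nc2cc([C@H](C)Nc3nc(c[n+:9]([CH3:2])c3)Cl)ccc2)=O)cnc1.[Cl-:6]`. The drawing shows an SN2 attack on an alkyl halide by the ring nitrogen of a pyridine-type heteroarene. N9 belongs to the substrate and C2 to the chloromethane. N9-C2 forms and C2-Cl6 breaks. The ring that holds N9 has six atoms, with a second ring nitrogen opposite N9, a chlorine on one ring carbon and an amino nitrogen on another. That amino nitrogen carries the chain with the amide group. In the product N9 bears a formal positive charge, and Cl6 stands alone as chloride.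

The forecaster reasoned that the lone pair of N9 would attack C2 from behind and expel chloride. It reasoned that two neutral partners would become separated ions, and that the barrier would have to pay for the charge separation. N9 was thought to be a poor nucleophile. The forecaster reasoned that the second ring nitrogen and the ring chlorine would pull density from N9. The amino group should give N9 only modest help, since its lone pair should push mainly toward the other ring nitrogen. That should put the barrier above that of a simple pyridine. The forecaster judged that the large molecule could spread the positive charge and that the amine and amide hydrogens could reach the departing chloride, but only a modest lowering should come of this. A weak nucleophile and a poor leaving group were expected to give a late geometry, with C2-Cl6 stretched and N9-C2 noticeably longer than in the product. The forecaster concluded with one figure for the barrier and one length for each of the two bonds.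

Behind energies and structures stands a neural network potential named OrbMol v2. Gas-phase electronic energy is meant, counted from the two partners' complex, save where noted. The computation finds a 34.1 kcal/mol barrier, and the blind guess of 32.0 kcal/mol for the barrier was 2.1 kcal/mol too low. The path was followed from one initial conformer.

Next comes the geometry of the saddle point. The three reacting atoms line up with an angle N9-C2-Cl6 of 171° in the transition structure. Bond orders (Wiberg) and charges were taken from GFN2-xTB. Bond by bond, the computed structure has N9-C2 with a bond order of 0.45 at the transition state and C2-Cl6 with a bond order of 0.45. Between the two partners, the substrate has given up charge at the transition state, and the chloromethane has taken up charge at the transition state.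

For the forming bond, the reference is N9-C2 at 1.48 Å at the product end of the path. The calculation places N9-C2 at 1.92 Å at the saddle point, and the forecast of 1.93 Å for N9-C2 was 0.01 Å too long. For the breaking bond, the reference is C2-Cl6 at 1.79 Å at the reactant end. The computed geometry has C2-Cl6 at 2.37 Å at the saddle point, and the guess of 2.40 Å for C2-Cl6 proved 0.03 Å too long. The potential was trained to match ωB97M-V with def2-TZVPD.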